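I start with the drawing. `[CH2:3]=[CH:5][C+]([CH:4]=[CH2:9])c1ccccc1` is a cation. The charged carbon carries a phenyl group and two vinyl arms. C5 and C4 sit right next to it. C3 and C9 are the methylene ends of those arms. Those two ends must meet. C3-C9 forms. C3-C5 drops to a single bond. C4-C9 drops to a single bond. The bond from the phenyl-bearing carbon to either C4 or C5 rises to a double bond. The product `C1=C(c2ccccc2)[CH+]CC1` holds a five-membered ring, and the phenyl group stays on it.

Before any number, I ask what a forecaster expected from these structures. The forecaster reasoned that the phenyl group stabilized the open cation through direct conjugation with the charged carbon. In the product it expected the phenyl to stand at the node of the allyl cation and gain less from the charge. The closure should therefore give up part of that stabilization. The forecaster still expected a moderate release of energy from trading pi bonding for the new ring bond. For the barrier, the forecaster thought the open cation would have to leave its lowest minimum for a U-shaped form. It also expected the turning ends to disrupt conjugation on the way up. Both effects should push the barrier upward.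

Now I fix my convention: barriers are counted from the reactant at its lowest located minimum; unless something else is named they are given in electronic energy, in the gas phase, at ωB97M-V/def2-TZVP//B3LYP-D3(BJ)/def2-SVP. I take the bare saddle point first. The calculation places it at a barrier of 11.4 kcal/mol in electronic energy above the reactant at its lowest located minimum at ωB97M-V/def2-TZVP//B3LYP-D3(BJ)/def2-SVP in the gas phase. The blind forecast of 15.0 kcal/mol for the barrier in electronic energy above the reactant at its lowest located minimum at ωB97M-V/def2-TZVP//B3LYP-D3(BJ)/def2-SVP in the gas phase came out 3.6 kcal/mol too high.

I go through the kinds of energy one at a time. Zero-point energy comes first, and I note a barrier of 10.7 kcal/mol in electronic energy with zero-point energy above the reactant at its lowest located minimum at ωB97M-V/def2-TZVP//B3LYP-D3(BJ)/def2-SVP in the gas phase. For enthalpy I write down a barrier of 10.1 kcal/mol in enthalpy above the reactant at its lowest located minimum at ωB97M-V/def2-TZVP//B3LYP-D3(BJ)/def2-SVP in the gas phase. Free energy is next, with a barrier of 11.3 kcal/mol in free energy (harmonic, 1 atm) above the reactant at its lowest located minimum at ωB97M-V/def2-TZVP//B3LYP-D3(BJ)/def2-SVP in the gas phase. Treating the low modes differently gives a barrier of 11.2 kcal/mol in free energy (low modes after Grimme, 1 atm) above the reactant at its lowest located minimum at ωB97M-V/def2-TZVP//B3LYP-D3(BJ)/def2-SVP in the gas phase.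

A standard state is the pressure or concentration to which a free energy is referred. I change it now. The harmonic treatment gives a barrier of 11.3 kcal/mol in free energy (harmonic, 1 M) above the reactant at its lowest located minimum at ωB97M-V/def2-TZVP//B3LYP-D3(BJ)/def2-SVP in the gas phase. The Grimme treatment gives a barrier of 11.2 kcal/mol in free energy (low modes after Grimme, 1 M) above the reactant at its lowest located minimum at ωB97M-V/def2-TZVP//B3LYP-D3(BJ)/def2-SVP in the gas phase.

What about the starting point? The minimum at the reactant end of the path is a zero of its own. Counting from there, I find a barrier of 11.4 kcal/mol in electronic energy above the minimum at the reactant end of the path at ωB97M-V/def2-TZVP//B3LYP-D3(BJ)/def2-SVP in the gas phase.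

One question remains: where does the ring end up? For the closure, I have a reaction energy in electronic energy between the separate, relaxed molecules of the two sides at ωB97M-V/def2-TZVP//B3LYP-D3(BJ)/def2-SVP in the gas phase that comes to -13.9 kcal/mol. The blind forecast of -9.0 kcal/mol for the reaction energy in electronic energy between the separate, relaxed molecules of the two sides at ωB97M-V/def2-TZVP//B3LYP-D3(BJ)/def2-SVP in the gas phase came out 4.9 kcal/mol too high.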